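A: Begin with the ring of atoms in which the bonds change, and with the reaction as drawn: `C[Si](C)(C)O[C@@H:1]([O:9][CH:8]=[CH2:7])[CH:4]=[CH2:3]>>C[Si](C)(C)O/[CH:1]=[CH:4]/[CH2:3][CH2:7][CH:8]=[O:9]`.
B: Which atoms make up that ring?
A: At the transition state the reacting atoms form a ring of six, in a boat: C1, C4, C3, C7, C8 and O9.
B: The reactant as drawn has no ring at all, so where do those atoms stand there?
A: On one open chain. C1 carries a hydrogen, the oxygen of the trimethylsilyl ether, O9 and C4, and C4 is double-bonded to C3. O9 is bound to C8, and C8 is double-bonded to C7. So the chain runs C3, C4, C1, O9, C8, C7, with a double bond at each end.
B: And those two ends, C3 and C7?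
A: Both are methylene carbons, and in the product they are bound to each other: C7-C3 forms.
B: What gives way in exchange?
A: O9-C1 breaks. C1 starts with two oxygens and keeps only the one that bears the trimethylsilyl group.
B: What becomes of O9?
A: C8-O9 rises to a double bond, and C7-C8 drops to a single bond. C8 and O9 end up as the aldehyde group of the product.
B: And on the other side of the broken bond?
A: C1-C4 rises to a double bond, and C4-C3 drops to a single bond. The product is drawn with the silyl ether oxygen and C3 trans across C1-C4, and C1, a stereocentre in the reactant, is a stereocentre no more.
B: So one bond forms, one breaks and four change order in the same step. How high is the climb to that boat?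
A: Each number in a solvent rests on single points at the gas-phase geometries, in electronic energy at B3LYP-D3(BJ)/def2-SVP, and is set against the gas phase; the barrier is counted from the minimum at the reactant end of the path; up to 0.5 kcal/mol counts as about the same. For this rearrangement the calculation finds a barrier of 24.3 kcal/mol in the gas phase.
B: The trimethylsilyl group stands outside the ring of reacting atoms at the saddle point, on its oxygen at C1.
A: For acetonitrile, the conductor-like model lowers the barrier by 0.7 kcal/mol; SMD lowers it by 0.9 kcal/mol.
B: For toluene, the conductor-like model lowers the barrier by 0.4 kcal/mol; SMD lowers it by 0.7 kcal/mol: the first counts as about the same as in the gas phase.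
A: In the conductor-like model the barrier comes out about the same in acetonitrile and in toluene: 0.3 kcal/mol apart.
B: The charges are IAO charges.
A: The labelled atoms are C1, C3, C4, C7, C8 and O9 as drawn: at them C7-C3 forms, O9-C1 breaks, C8-O9 and C1-C4 rise to double bonds, and C7-C8 and C4-C3 drop to single bonds.
B: At the transition state the labelled atoms bear 0.13 e more charge, signs aside, than at the reactant end of the path.
A: Take 100 steps computed alike whose labelled atoms bear over 0.10 e more charge, signs aside, at the transition state: acetonitrile in the conductor-like model lowers the barrier in 64 of them, leaves it about the same in 20 and raises it in 16; this step is among the 64 with the lower barrier; in SMD acetonitrile lowers this step's barrier. This step's gas-phase barrier is better taken from ωB97M-V/def2-TZVP, which on the same geometries gives 32.3 kcal/mol.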